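Start with what sits on the reacting atoms. In `[CH2:7]=[C:2]=O` the methylene end C7 carries two hydrogens and stands next to C2, which holds the ketene oxygen. In `CCC=[C:3]=[O:1]` the carbon next to C3 carries an ethyl group and one hydrogen, and C3 holds O1. Drawn as a reaction, the two combine like this: `O=[C:2]=[CH2:7].CCC=[C:3]=[O:1]>>CC/C=[C:3]1/[CH2:7][C:2](=O)[O:1]1`.

The step drawn here, read from left to right, is a [2+2] cycloaddition of two ketenes to a 4-alkylidene beta-lactone (the diketene type).

C7-C3 and C2-O1 are the new bonds, C7-C2 drops to a single bond, and C3-O1 drops to a single bond. The carbon bearing the ethyl group stays double-bonded to C3, outside the ring. The product `CC/C=C1/CC(=O)O1` holds a four-membered ring.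

The forecaster pictured a ring closure with the two bonds forming unevenly. It reasoned that C7 would attack C3 first and that O1 would then swing onto C2. The forecaster expected a zwitterion-like saddle point, and it thought the barrier would be raised by two cumulated double bonds bending out of line. The forecaster reasoned that swapping two pi bonds for two sigma bonds should pay strongly, but it expected the four-membered ring and the exocyclic double bond to temper that gain.

Barriers are counted from the separated molecules; unless something else is named they are given in electronic energy, in the gas phase, at ωB97M-V/def2-TZVP//B3LYP-D3(BJ)/def2-SVP. The calculation finds a barrier in electronic energy above the separated molecules at ωB97M-V/def2-TZVP//B3LYP-D3(BJ)/def2-SVP in the gas phase that comes to 21.9 kcal/mol. The blind forecast of 27.0 kcal/mol for the barrier in electronic energy above the separated molecules at ωB97M-V/def2-TZVP//B3LYP-D3(BJ)/def2-SVP in the gas phase was 5.1 kcal/mol too high.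

A chemist planning a reaction will want to look past that bare figure. Next in line stands a barrier in electronic energy with zero-point energy above the separated molecules at ωB97M-V/def2-TZVP//B3LYP-D3(BJ)/def2-SVP in the gas phase that comes to 24.3 kcal/mol. After that comes a barrier in enthalpy above the separated molecules at ωB97M-V/def2-TZVP//B3LYP-D3(BJ)/def2-SVP in the gas phase that comes to 23.2 kcal/mol. The step then shows a barrier in free energy (harmonic, 1 atm) above the separated molecules at ωB97M-V/def2-TZVP//B3LYP-D3(BJ)/def2-SVP in the gas phase that comes to 35.7 kcal/mol.

The treatment of low modes after Grimme places each vibration's entropy between that of a harmonic oscillator and that of a free rotor, with softer vibrations closer to the rotor, while zero-point energy and enthalpy stay harmonic. With that treatment the same saddle point has a barrier in free energy (low modes after Grimme, 1 atm) above the separated molecules at ωB97M-V/def2-TZVP//B3LYP-D3(BJ)/def2-SVP in the gas phase that comes to 36.1 kcal/mol. The standard state is the last thing to vary. Here the step has a barrier in free energy (harmonic, 1 M) above the separated molecules at ωB97M-V/def2-TZVP//B3LYP-D3(BJ)/def2-SVP in the gas phase that comes to 33.8 kcal/mol and a barrier in free energy (low modes after Grimme, 1 M) above the separated molecules at ωB97M-V/def2-TZVP//B3LYP-D3(BJ)/def2-SVP in the gas phase that comes to 34.2 kcal/mol.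

Now keep the structures and swap the method. On the geometries optimised at B3LYP-D3(BJ)/def2-SVP, the saddle point's and those of the minima on both sides, the barrier in electronic energy above the separated molecules in the gas phase comes to 20.4 kcal/mol at B3LYP-D3(BJ)/def2-SVP, 21.8 kcal/mol at B3LYP-D3(BJ)/def2-TZVP, 22.4 kcal/mol at ωB97X-D/6-311+G(d,p), 22.9 kcal/mol at ωB97X-D/def2-TZVP and 21.9 kcal/mol at ωB97M-V/def2-TZVP. Taken one at a time, in electronic energy in the gas phase, the change from B3LYP-D3(BJ)/def2-SVP to B3LYP-D3(BJ)/def2-TZVP//B3LYP-D3(BJ)/def2-SVP raises the barrier, counted from the separated molecules, by 1.4 kcal/mol. Next, in electronic energy in the gas phase, the change from B3LYP-D3(BJ)/def2-SVP to ωB97X-D/6-311+G(d,p)//B3LYP-D3(BJ)/def2-SVP raises the barrier, counted from the separated molecules, by 2.0 kcal/mol. Finally, in electronic energy in the gas phase, the change from B3LYP-D3(BJ)/def2-SVP to ωB97X-D/def2-TZVP//B3LYP-D3(BJ)/def2-SVP raises the barrier, counted from the separated molecules, by 2.4 kcal/mol.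

The surroundings are the last thing to vary. Going from the gas phase to a conductor-like polarizable continuum model of toluene at B3LYP-D3(BJ)/def2-SVP, in electronic energy, lowers the barrier, counted from the separated molecules, by 3.3 kcal/mol, and going from the gas phase to the SMD (solvation model based on density) continuum model of toluene at B3LYP-D3(BJ)/def2-SVP, in electronic energy, lowers the barrier, counted from the separated molecules, by 3.4 kcal/mol. In the same way, going from the gas phase to a conductor-like polarizable continuum model of acetonitrile at B3LYP-D3(BJ)/def2-SVP, in electronic energy, lowers the barrier, counted from the separated molecules, by 6.4 kcal/mol, and going from the gas phase to the SMD (solvation model based on density) continuum model of acetonitrile at B3LYP-D3(BJ)/def2-SVP, in electronic energy, lowers the barrier, counted from the separated molecules, by 7.2 kcal/mol.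

That leaves the question of where the step leads. The ring product sits at a reaction energy in electronic energy between the minima at the two ends of the path at ωB97M-V/def2-TZVP//B3LYP-D3(BJ)/def2-SVP in the gas phase that comes to -26.9 kcal/mol. Beside it stands a reaction energy in electronic energy between the minima at the two ends of the path at B3LYP-D3(BJ)/def2-SVP in the gas phase that comes to -26.3 kcal/mol. A third figure is a reaction energy in electronic energy between the separate, relaxed molecules of the two sides at ωB97M-V/def2-TZVP//B3LYP-D3(BJ)/def2-SVP in the gas phase that comes to -28.9 kcal/mol. The blind forecast of -25.0 kcal/mol for the reaction energy in electronic energy between the separate, relaxed molecules of the two sides at ωB97M-V/def2-TZVP//B3LYP-D3(BJ)/def2-SVP in the gas phase was 3.9 kcal/mol too high.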